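`[H]/N=[C:8](/C)[O:7][C:1](=O)[NH2:5]`

An imine carbon C8 with a methyl group, tied through O7 to the carbamoyl carbon C1 with its amino nitrogen N5, stands on the left of `[H]/N=[C:8](/C)[O:7][C:1](=O)[NH2:5]>>[H]/N=[C:8](/C)[NH2:5].O=[C:1]=[O:7]`.

This step is classed by the bonds that change in it: a carbon-nitrogen bond forms, a carbon-nitrogen bond breaks, a carbon-oxygen bond breaks and a carbon-oxygen single bond becomes a double bond; the other members are steps that start from one molecule, taken from two public data sets and computed anew, that share this pattern. The sorting looks at the changing bonds and at which of them share an atom, at nothing beyond in the molecule; the members hold up to 10 non-hydrogen atoms.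

What is the reactant, and what joins what? It is one open-chain molecule, and its four reacting atoms run in a line from C8 through O7 and C1 to N5. Beyond that line, C8 holds a double bond to a nitrogen that carries one hydrogen, C1 holds a carbonyl oxygen, and N5 carries two hydrogens.

Which bonds change? C8-O7 breaks and C1-N5 breaks. C8-N5 forms as a new bond, so N5 passes from C1 to C8. C1-O7 rises to a double bond.

What shape do the reacting atoms take on the way? At the saddle point C8, O7, C1 and N5 form a ring of four atoms.

What comes out? Two molecules leave the step: acetamidine `[H]/N=[C:8](/C)[NH2:5]`, in which C8 now bears the amino nitrogen N5 in place of O7, and carbon dioxide `O=[C:1]=[O:7]`, in which C1 bears two double bonds to oxygen.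

The geometries come from B3LYP-D3(BJ)/def2-SVP; the barriers, electronic energies in the gas phase, count from the minimum at the reactant end of the path.

The barrier of this step: 43.5 kcal/mol at B3LYP-D3(BJ)/def2-SVP; 45.2 kcal/mol at ωB97M-V/def2-TZVP; the move, +1.7 kcal/mol. The class's own record, 128 steps computed alike: a median move of +1.0 kcal/mol, eight of ten from -1.4 kcal/mol to +4.9 kcal/mol: this step lies inside that span. The class's median move, +1.0 kcal/mol, is smaller than the allowance, so it is the allowance that counts; for a next step of this class computed alike, add the class's median to its barrier at B3LYP-D3(BJ)/def2-SVP and allow 3.9 kcal/mol either way for the barrier at ωB97M-V/def2-TZVP: of the steps counted, eight of ten or more bear that out. With nothing added this step's barriers at B3LYP-D3(BJ)/def2-SVP and at ωB97M-V/def2-TZVP lie 1.7 kcal/mol apart; with the median added the sum reads 44.5 kcal/mol and misses by 0.7 kcal/mol: within the allowance. This step is itself among the 128 steps counted.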